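Question: for the step `N#C[C:4]1=[C:8](c2ccco2)[C@H:5]2O[C@@H:1]1[CH:2]=[CH:6]2>>N#C[c:4]1[c:8](-c2ccco2)[cH:5]o[cH:1]1.[CH:6]#[CH:2]`, what does the transition state look like and how high is the barrier?

The forecaster could see the structures, the bonds that change, the level and the medium, but it could see no number of the calculation. The structures can be read directly. In the reactant, C1 and C5 are the two bridgehead carbons, and the ring oxygen joins them. One carbon bridge runs through C2 and C6, which share a double bond. The other runs through C4 and C8, which also share a double bond. C4 bears the cyano group and C8 bears the furyl group. Two bonds break, C5-C6 and C1-C2. C2 and C6 leave as acetylene, and C1, C4, C8, C5 and the oxygen stay behind in the new furan ring.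

As drawn, from left to right, this step is a retro-Diels-Alder loss of an alkyne from a 7-oxanorbornadiene to a furan.

The forecaster reasoned that C1-C2 and C5-C6 would break together in a single concerted event. It reasoned that the step should run clearly downhill in enthalpy because a furan ring is gained from a bicyclic framework. The forecaster concluded that a downhill concerted step should have a central transition state. It pictured the new furan ring and the acetylene triple bond as both only partly developed at that point. The forecaster expected both breaking bonds to be stretched beyond a normal single bond and still short of separation. It expected the cyano group on C4 to pull electron density toward its side, and it expected C1-C2 to come out a little longer than C5-C6. The forecaster reasoned that expelling unsubstituted acetylene should cost more than releasing a stabilised alkene, and that the new furan ring should offset part of that cost.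

Now the calculation. The computed path opens with C5-C6 at 1.55 Å at the reactant end of the path and C1-C2 at 1.55 Å. The optimised saddle point has C5-C6 at 2.18 Å at the transition state; the forecast of 2.18 Å for C5-C6 came out exactly right, which counts as a hit. The other breaking bond stands with C1-C2 at 2.16 Å; the forecast of 2.22 Å for C1-C2 came out 0.06 Å too long, which counts as a hit.

For the state of the bonds, by bond order is meant the Wiberg bond order in the IAO basis, by charge the IAO charge, at B3LYP-D3(BJ)/def2-SVP. The bond order of C5-C6 at the transition state, 0.37, and that of C1-C2, 0.38, are about the same. Within the ring that ends as the furan, the structure has a bond order of 1.27 for C5-C8 at the transition state, a bond order of 1.26 for C4-C1 and a bond order of 1.35 for C8-C4. The departing two-carbon unit has a bond order of 2.50 for C2-C6. C5-C6 stands at 62% of its change in bond order, and C1-C2 stands at 61% of its change in bond order. On average the two breaking bonds stand at 61% of their change in bond order, with a synchronicity of 0.99 at the transition state.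

The blind forecast that the transition state would be central does not hold: this is a late transition state. The path has a single stage, and along the path C5-C6 and C1-C2 change together. C5-C6 and C1-C2 are about equally far along at the transition state.

For the carbons that leave, the path runs from C2 with a charge of -0.15 e at the reactant end of the path to C2 with a charge of -0.21 e at the transition state. The partner atom has C6 with a charge of -0.16 e at the reactant end of the path and then C6 with a charge of -0.20 e at the transition state.

Now the energy. Barriers are counted from the reactant at its lowest located minimum; unless something else is named they are given in enthalpy, in the gas phase, at ωB97M-V/def2-TZVP//B3LYP-D3(BJ)/def2-SVP. For the step as a whole the calculation has a 17.4 kcal/mol reaction energy in enthalpy between the separate, relaxed molecules of the two sides at ωB97M-V/def2-TZVP//B3LYP-D3(BJ)/def2-SVP in the gas phase. The blind forecast that the step would run clearly downhill in enthalpy does not hold at this level: the step is uphill. The climb to the transition state is a barrier in enthalpy above the reactant at its lowest located minimum at ωB97M-V/def2-TZVP//B3LYP-D3(BJ)/def2-SVP in the gas phase that comes to 41.0 kcal/mol. The blind forecast of 32.0 kcal/mol for the barrier in enthalpy above the reactant at its lowest located minimum at ωB97M-V/def2-TZVP//B3LYP-D3(BJ)/def2-SVP in the gas phase came out 9.0 kcal/mol too low.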